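`O=[C:9]1[O:5][C@H:1]2[CH:6]=[CH:7][C@:3]1(C(F)(F)F)[CH:4]=[C:8]2C(F)F>>O=[C:9]=[O:5].FC(F)[c:8]1[cH:1][cH:6][cH:7][c:3](C(F)(F)F)[cH:4]1`

`O=[C:9]1[O:5][C@@H:1]2[CH:6]=[CH:7][C@@:3]1(F)[CH:4]=[C:8]2C(F)F>>O=[C:9]=[O:5].FC(F)[c:8]1[cH:1][cH:6][cH:7][c:3](F)[cH:4]1`

The two reactions drawn here belong to one class: read from left to right, each is a retro-Diels-Alder loss of carbon dioxide from the bicyclic adduct of a 2-pyrone and an alkyne.

The trifluoromethyl member and the fluoro member share one skeleton. Each reactant is a bridged bicyclic lactone whose six-membered carbon ring holds two double bonds. Three bridges span the bridgehead carbons C1 and C3: the two-carbon bridges C7-C6 and C4-C8, each drawn as a double bond, and the lactone bridge O5-C9, in which C9 also carries the carbonyl oxygen. In both members C8 bears a difluoromethyl group. Two bonds break in each reaction, C3-C9 and C1-O5, and the drawing shows no new bond between atoms that were apart. The lactone bridge departs as carbon dioxide, and O5-C9 gains double-bond character. The six ring carbons stay joined and end as a benzene ring: C3-C7, C3-C4, C6-C1 and C1-C8 gain double-bond character, while C7-C6 and C4-C8, drawn double in the reactant, become bonds of that benzene ring. One group differs, and it stands on C3: the trifluoromethyl member carries a trifluoromethyl group there, the fluoro member a fluorine atom. C3 is a bridgehead and one end of the breaking bond C3-C9, which places the group directly on a reacting atom. The other breaking bond, C1-O5, lies at the opposite bridgehead. The organic product of the trifluoromethyl member is a benzene ring with a trifluoromethyl group on C3 and a difluoromethyl group on C8, with C4 between them. The fluoro member gives the same ring with a fluorine atom on C3.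

Each structure is optimised at B3LYP-D3(BJ)/def2-SVP, and the harmonic frequencies are computed on it at the same level; two barriers that lie 1.0 kcal/mol or less apart count as too close to call; the numbers compared are barriers at B3LYP-D3(BJ)/def2-SVP in the gas phase; for either member a barrier is the height above the reactant at its lowest located minimum; the free energies are for 298.15 K, each molecule taken as an ideal gas at 1 atm. For the trifluoromethyl member the barrier in electronic energy is 15.1 kcal/mol, for the fluoro member it is 13.8 kcal/mol; the gap is 1.3 kcal/mol, and the lower barrier is the fluoro member's. In free energy, the trifluoromethyl member has a barrier of 13.1 kcal/mol and the fluoro member one of 12.0 kcal/mol: the two lie 1.1 kcal/mol apart, and the fluoro member has the lower barrier. From electronic energy to free energy the trifluoromethyl member's barrier moves by -2.0 kcal/mol and the fluoro member's by -1.8 kcal/mol; taken as the fluoro member's barrier less the trifluoromethyl member's, the gap is -1.3 kcal/mol in electronic energy and -1.1 kcal/mol in free energy, a move of 0.2 kcal/mol. Taking the counted pairs of the class together, 329 pairs of 247 reactions, 1.9 kcal/mol is the median size of a barrier's move and 0.2 kcal/mol that of a gap's; eight of ten gaps move by 0.4 kcal/mol or less; the order that is called in electronic energy, in 129 pairs, stands in free energy in 103, is turned round in none and is too close to call in 26; this pair is one of those counted. When a further pair of the class is taken up, what the gap is in electronic energy serves as the estimate in free energy, and eight of ten stay within 0.4 kcal/mol of that; a barrier by itself moves by 1.9 kcal/mol in the median, at least twice as far as a gap (0.2 kcal/mol); how true the harmonic treatment is lies outside these numbers. This pair's own move of the gap, 0.2 kcal/mol, lies within the 0.4 kcal/mol that covers eight cases of ten; the order of the two holds, with the fluoro member the lower in electronic energy as in free energy.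

How often such an estimate holds was counted on some computed cases of the class; for further cases it may hold less often.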